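The forecaster pictured a hydrogen swinging from a ring carbon to the ring nitrogen next to it. The drawn structures say this much on their own. In `Cc1n[c:4](O)[nH:1][cH:8]1` the atom H8 sits on C8, and C8 is joined to N1, which already bears one hydrogen. In `CC1=[C-:8][NH2+:1][C:4](O)=N1` the atom C8 has a formal negative charge and N1, now with two hydrogens, a formal positive one. C8-H8 breaks, N1-H8 forms, and H8, C8 and N1 make a ring of three atoms at the transition state.

How costly should such a shift be? The forecaster reasoned that the product would give up the special stability of the five-membered ring and would separate charge. It expected the product to lie high above the reactant. The forecaster argued that a hydrogen crossing between two atoms already bonded to each other would pass through a very acute angle with poor overlap. It thought that the hydroxyl group on C4 and the methyl group could not make up for this. The forecaster held that a second hydrogen on N1 would add to the cost by building positive charge there. A very high barrier was expected.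

Where on the path should the saddle point lie? The forecaster reasoned that a product so high in energy would make the transition state product-like. It expected the bond from C8 to the hydrogen to be strongly stretched, and it expected the new bond to N1 to be already fairly short.

What does the geometry look like? For the starting point the calculation gives C8-H8 at 1.09 Å at the reactant end of the path. At the saddle point it gives N1-H8 at 1.15 Å and C8-H8 at 1.44 Å at the transition state. At the far end of the path it finds N1-H8 at 1.03 Å at the product end of the path. The vibrational analysis of the saddle point yields a single imaginary frequency of 1241i cm-1.

How far have the bonds changed there? A word on terms is needed: by bond order is meant the Wiberg bond order in the IAO basis, by charge the IAO charge, at B3LYP-D3(BJ)/def2-SVP. According to the calculation, N1-H8 has made 63% of its change in bond order at the transition state, and C8-H8 has made 68% of its change in bond order. On the sequence, C8-H8 and N1-H8 are about equally far along at the transition state. As for the shape of the path, along the path the bonds change in one stage.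

Where does the charge go? The calculation gives C8 with a charge of -0.16 e at the reactant end of the path and C8 with a charge of -0.37 e at the transition state. For the migrating atom it gives H8 with a charge of 0.15 e at the reactant end of the path and H8 with a charge of 0.31 e at the transition state.

How high is the climb? The convention comes before the number: barriers are counted from the minimum at the reactant end of the path; unless something else is named they are given in electronic energy, in the gas phase, at ωB97M-V/def2-TZVP//B3LYP-D3(BJ)/def2-SVP. The calculation gives a barrier of 92.6 kcal/mol in electronic energy above the minimum at the reactant end of the path at ωB97M-V/def2-TZVP//B3LYP-D3(BJ)/def2-SVP in the gas phase. For the step as a whole it gives a reaction energy of 80.7 kcal/mol in electronic energy between the minima at the two ends of the path at ωB97M-V/def2-TZVP//B3LYP-D3(BJ)/def2-SVP in the gas phase.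

What became of each guess? On the new bond: the blind forecast of 1.30 Å for N1-H8 at the transition state came out 0.15 Å too long, which counts as a hit. On the breaking bond: the forecast of 1.40 Å for C8-H8 came out 0.04 Å too short, which counts as a hit. On the place of the saddle point: the blind forecast that the transition state would be late holds: the saddle point is late. On the energy: the blind forecast of 72.0 kcal/mol for the barrier in electronic energy above the minimum at the reactant end of the path at ωB97M-V/def2-TZVP//B3LYP-D3(BJ)/def2-SVP in the gas phase came out 20.6 kcal/mol too low.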